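Take the sulfur partner, `C[S:1][OH:5]`, and read it atom by atom. S1 carries a methyl group and O5, and O5 carries H5. The other partner is `[CH:3]#[CH:2]`, where C2 and C3 are joined by a triple bond and each carbon has one hydrogen and nothing else besides. Notice that the two carbons are alike as drawn: the labels alone tell C2 from C3. To the right of the arrow you find `C[S@:1]([CH:2]=[CH2:3])=[O:5]`. There S1 still holds its methyl group, O5 is now bound to S1 alone, and S1 has picked up C2. C3 has taken H5 and stands at the end of a vinyl group.

As drawn, from left to right, this step is a syn addition of a sulfenic acid to an alkyne over five centres, giving the vinyl sulfoxide.

Now count what has to happen. C3-H5 forms, C2-S1 forms, and O5-H5 breaks. The triple bond between C2 and C3 is drawn as a double bond on the right, and so is the single bond between S1 and O5. So H5 changes hands from O5 to C3, and C2 gains S1 as a neighbour. Those five atoms, S1, O5, H5, C3 and C2, are the ones to watch. A drawing leaves open the place of the transition state on the path and the height of its barrier, and for those you need the calculation.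

A word on conventions comes next. What follows is electronic energy at B3LYP-D3(BJ)/def2-SVP in the gas phase wherever nothing else is named, with each barrier counted from the complex of the two partners. Charges are IAO charges and bond orders are Wiberg bond orders in the IAO basis.

Put your eye on H5 and on the pair S1 and C2. In the calculation, at 1% of the stretch of the path in which the bonds change the electronic energy at B3LYP-D3(BJ)/def2-SVP in the gas phase is 4.7 kcal/mol above the complex of the two partners, with C3-H5 at 1.94 Å (bond order 0.06), C2-S1 at 2.81 Å (0.08), O5-H5 at 0.98 Å (0.80).

Where does the transition state lie? The transition state comes at 51% of the stretch of the path in which the bonds change.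

How high is it? The calculation gives a barrier of 14.4 kcal/mol in electronic energy above the complex of the two partners at B3LYP-D3(BJ)/def2-SVP in the gas phase. Beside that figure stands a barrier of 18.1 kcal/mol in electronic energy above the complex of the two partners at ωB97M-V/def2-TZVP//B3LYP-D3(BJ)/def2-SVP in the gas phase.

How far have the bonds come at that point? Judged by how far the bond changes have come at the transition state, 38% on average (under 40% early, over 60% late), the transition state is early; the per cent of the stretch says where it lies on the way, which is another measure.

And how do O5-H5 and C3-H5 stand against each other there? O5-H5 and C3-H5 are about equally far along at the transition state.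

Along the path the bonds change in one stage.

Now pass over the saddle and take the same three bonds again, C3-H5, C2-S1 and O5-H5. On the computed path, at 95% of the stretch of the path in which the bonds change the electronic energy at B3LYP-D3(BJ)/def2-SVP in the gas phase is 13.2 kcal/mol below the complex of the two partners, with C3-H5 at 1.10 Å (bond order 0.88), C2-S1 at 2.01 Å (0.78), O5-H5 at 1.93 Å (0.05).

At 95% of that stretch the path is not yet at its end: the energy there lies 7.7 kcal/mol above the minimum at the product end of the path. The computed step has a -20.9 kcal/mol reaction energy in electronic energy between the minima at the two ends of the path at B3LYP-D3(BJ)/def2-SVP in the gas phase.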